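`C=[C:8](C)/[CH:4]=[C:9](/N)[N:5](C)N`

Four atoms make up the ring at the saddle point of this step, N5, C8, C4 and C9, and the reaction that passes through it is `C=[C:8](C)/[CH:4]=[C:9](/N)[N:5](C)N>>C=[C:8](C)[N:5](C)N.N[C:9]#[CH:4]`. In the reactant, C4 carries one hydrogen and is bonded to C8 and C9. C8 bears a methylene group and a methyl group. C9 bears an amino group and N5, and N5 bears a methyl group and a second amino group.

Which bonds change between the two sides? N5-C8 forms. C8-C4 breaks, and N5-C9 breaks. That makes one bond formed and two broken, and one molecule becomes two. C9-C4 is drawn as a double bond in the reactant and as a triple bond in `[CH:4]#[C:9]N`. N5 is bonded to C9 in the reactant and to C8 in `C=C(C)N(C)N`.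

Where do the structures of this path come from? The saddle point and the minima on both sides were optimised at B3LYP-D3(BJ)/def2-SVP. Three further levels are single points on those structures: B3LYP/def2-SVP, M06-2X/def2-TZVP and ωB97M-V/def2-TZVP. Three questions are then open. Which way does the barrier shift on going to each of these levels, and by how much? How high is the barrier at each of them? What reaction energy does each level give?

Take the shifts of the barrier. What follows is electronic energy at B3LYP-D3(BJ)/def2-SVP in the gas phase wherever nothing else is named, with each barrier counted from the minimum at the reactant end of the path. Of the three single-point levels, one keeps the basis set of the geometry's own level. In electronic energy in the gas phase, the change from B3LYP-D3(BJ)/def2-SVP to B3LYP/def2-SVP//B3LYP-D3(BJ)/def2-SVP raises the barrier, counted from the minimum at the reactant end of the path, by 2.4 kcal/mol. The other two levels share a second basis set between them. In electronic energy in the gas phase, the change from B3LYP-D3(BJ)/def2-SVP to M06-2X/def2-TZVP//B3LYP-D3(BJ)/def2-SVP lowers the barrier, counted from the minimum at the reactant end of the path, by 3.2 kcal/mol. For the remaining level, in electronic energy in the gas phase, the change from B3LYP-D3(BJ)/def2-SVP to ωB97M-V/def2-TZVP//B3LYP-D3(BJ)/def2-SVP lowers the barrier, counted from the minimum at the reactant end of the path, by 3.7 kcal/mol.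

How high, then, is the barrier itself at each level? The levels come in the same order as the shifts, with the geometry's own level at the head. For the ring of N5, C8, C4 and C9, that level yields an 89.4 kcal/mol barrier in electronic energy above the minimum at the reactant end of the path at B3LYP-D3(BJ)/def2-SVP in the gas phase. The single point that keeps the basis set yields a 91.8 kcal/mol barrier in electronic energy above the minimum at the reactant end of the path at B3LYP/def2-SVP//B3LYP-D3(BJ)/def2-SVP in the gas phase. Next comes an 86.2 kcal/mol barrier in electronic energy above the minimum at the reactant end of the path at M06-2X/def2-TZVP//B3LYP-D3(BJ)/def2-SVP in the gas phase. The remaining single point yields an 85.7 kcal/mol barrier in electronic energy above the minimum at the reactant end of the path at ωB97M-V/def2-TZVP//B3LYP-D3(BJ)/def2-SVP in the gas phase.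

The open question now is what separates the two ends of the path. The geometry's own level yields a reaction energy in electronic energy between the minima at the two ends of the path at B3LYP-D3(BJ)/def2-SVP in the gas phase that comes to 38.1 kcal/mol. The single point that keeps the basis set yields a reaction energy in electronic energy between the minima at the two ends of the path at B3LYP/def2-SVP//B3LYP-D3(BJ)/def2-SVP in the gas phase that comes to 34.7 kcal/mol. Next comes a reaction energy in electronic energy between the minima at the two ends of the path at M06-2X/def2-TZVP//B3LYP-D3(BJ)/def2-SVP in the gas phase that comes to 35.2 kcal/mol. The remaining single point yields a reaction energy in electronic energy between the minima at the two ends of the path at ωB97M-V/def2-TZVP//B3LYP-D3(BJ)/def2-SVP in the gas phase that comes to 36.3 kcal/mol.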